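`C/[N+:4]([CH2-:8])=[CH:1]/C#N.CC(C)(C)[CH:3]=[CH2:2]>>CC(C)(C)[C@H:3]1[CH2:8][N:4](C)[C@@H:1](C#N)[CH2:2]1`

`C/[N+:4]([CH2-:8])=[CH:1]/C#N.C[CH:3]=[CH2:2]>>C[N:4]1[CH2:8][C@H:3](C)[CH2:2][C@@H:1]1C#N`

Taken from left to right as drawn, the one reaction is a 1,3-dipolar cycloaddition of an azomethine ylide to an alkene and so is the other.

The tert-butyl member and the methyl member share one left-hand partner, `C/[N+:4]([CH2-:8])=[CH:1]/C#N`. In this ylide, N4 bears a formal positive charge and has a double bond to C1, the carbon that holds the cyano group. N4 is also singly bonded to the methylene end C8, which bears a formal negative charge. The second left-hand partner is an alkene: `CC(C)(C)[CH:3]=[CH2:2]` in the tert-butyl member and `C[CH:3]=[CH2:2]` in the methyl member. In each, C2 is the methylene end of the double bond and C3 is its substituted end. The right-hand side is a single neutral molecule, `CC(C)(C)[C@H:3]1[CH2:8][N:4](C)[C@@H:1](C#N)[CH2:2]1` in the tert-butyl member and `C[N:4]1[CH2:8][C@H:3](C)[CH2:2][C@@H:1]1C#N` in the methyl member, and each contains a five-membered ring of C1, C2, C3, C8 and N4. In both reactions, the new bonds are C1-C2 and C8-C3. C2-C3 drops to a single bond. The carbon-nitrogen double bond of the ylide is a single bond in the ring, and the formal charges are gone. The one group that is changed stands on C3: tert-butyl in one member, methyl in the other. On the left-hand side it sits on an alkene carbon, and on the right-hand side on a ring carbon; on both sides, that carbon is an atom whose bonds change.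

Only the kind of energy changes; level and medium stay B3LYP-D3(BJ)/def2-SVP and the gas phase; for both members the reaction energy is taken between the separate, relaxed molecules of the two sides, right-hand side less left-hand side; structures are not part of the comparison: reactants and products are those of B3LYP-D3(BJ)/def2-SVP, and so are the harmonic frequencies; reaction energies are ranked with their signs, the more negative being the lower, and not ranked at 1.0 kcal/mol or less apart; the conditions behind a free energy are an ideal gas at 1 atm for each molecule, and 298.15 K; both reactions join two molecules into one; the entropy lost with the free motion of two molecules enters only the free energy, with a plus sign.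

Taken in electronic energy, the reaction energy is -57.7 kcal/mol in the tert-butyl member's case and -56.5 kcal/mol in the methyl member's; the two differ by 1.2 kcal/mol, with the tert-butyl member the lower.

In free energy the tert-butyl member shows a reaction energy of -38.0 kcal/mol, the methyl member one of -37.6 kcal/mol: a difference of 0.4 kcal/mol, too close to call.

The methyl member's reaction energy less the tert-butyl member's equals the energy of an exchange on paper, in which the methyl member's reaction runs forwards and the tert-butyl member's backwards.

The tert-butyl member's reaction energy shifts by +19.7 kcal/mol between electronic energy and free energy; the methyl member's shifts by +18.9 kcal/mol: the difference goes from +1.2 kcal/mol to +0.4 kcal/mol, a change of 0.8 kcal/mol.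

From 354 reactions of this class 381 pairs were formed and counted: by size, reaction energies shift by 18.6 kcal/mol in the median and differences change by 0.5 kcal/mol; eight in ten differences change by no more than 1.0 kcal/mol; of 298 pairs with a lower member in electronic energy, that member is still the lower in free energy in 278, the other one in none, and the call is too close in 20; this pair was itself counted.

In the case of one more pair from this class, carry the difference in electronic energy over unchanged; eight times out of ten the difference in free energy lies within 1.0 kcal/mol of that; the lower member stays the lower in 278 of 298 pairs that can be ranked; one reaction energy alone shifts by 18.6 kcal/mol in the median, at least double the 0.5 kcal/mol of a difference; whether the harmonic treatment is right in itself, these counts do not say.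

The rule, applied to this pair, misses by 0.8 kcal/mol, within the 1.0 kcal/mol allowed; and a ranking is possible in electronic energy (the tert-butyl member lower) but not in free energy.

How often such an estimate holds was counted on some computed cases of the class; for further cases it may hold less often.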